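What comes apart in this bridged molecule, and what stands on each side of the arrow?

Start with the drawing, `CC(C)O[C:11]1=[CH:2][C@H:7]2[CH2:3][CH2:10][C@@H:9]1[C:8](C#N)=[C:4]2C#N>>CC(C)O[c:11]1[cH:2][cH:7][c:4](C#N)[c:8](C#N)[cH:9]1.[CH2:3]=[CH2:10]`: a cyano group sits on C4 and another on C8, an isopropoxy group sits through its oxygen on C11, and the two bridgehead carbons are their neighbours, with C9 bonded to both C11 and C8, and C7 bonded to C4 and to C2, which bears a hydrogen and no other group.

As drawn, from left to right, this step is a retro-Diels-Alder loss of an alkene from a bicyclooctadiene to an arene.

The left side holds one molecule, a bicyclic skeleton in which the bridgeheads C7 and C9 are tied by three bridges of two carbons each. One bridge is the double bond C2-C11, one is the double bond C8-C4, and one is C3-C10, a pair of methylene carbons joined by a single bond. Each bridgehead carries one hydrogen.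

The right side holds two molecules. One is ethylene, made of C3 and C10. The other is a benzene ring bearing the isopropoxy group and the two cyano groups.

Two bonds break, C7-C3 and C9-C10, and no bond links atoms that stood apart on the left. C3-C10 rises to a double bond. C7-C2, C7-C4, C11-C9 and C9-C8 gain double-bond character as bonds of the benzene ring, where C2-C11 and C8-C4 also stand, drawn double on the left.

In this class one molecule becomes two; the level is B3LYP-D3(BJ)/def2-SVP in the gas phase, for geometries and harmonic frequencies too; the two reaction energies told here are taken between the separate, relaxed molecules of the two sides, as the product side's energy less the reactant side's; 298.15 K, every species an ideal gas at 1 atm. In electronic energy the reaction energy is 3.8 kcal/mol, in free energy -13.0 kcal/mol: this step's correction comes to -16.8 kcal/mol. -13.3 kcal/mol is the entropy term by itself: splitting one molecule into two trades vibration for translation and rotation; zero-point energy and thermal enthalpy make up the other -3.5 kcal/mol of the correction. For the 8,144 computed steps of whatever class in which one molecule becomes two, the largest with 24 non-hydrogen atoms, the median of the corrections is -15.1 kcal/mol and four in five fall between -17.1 kcal/mol and -13.3 kcal/mol; for a similar step of a class not counted here: take 15.1 kcal/mol off its electronic reaction energy; margin 2.0 kcal/mol. The margin is too narrow for some kinds of splitting, though, which take off about 18 kcal/mol. Counting this class alone, 149 steps give a median correction of -16.5 kcal/mol, four in five between -17.0 kcal/mol and -15.8 kcal/mol; this step's own correction lies inside that range. To estimate the reaction energy in free energy of a further step of this class, take 16.5 kcal/mol off its electronic reaction energy and allow 0.7 kcal/mol, as far as that range reaches from the median; it is the correction's spread that the margin measures: how accurate the reaction energy is at this level is another matter. For this step the coarser estimate is -11.3 kcal/mol, the computed value -13.0 kcal/mol: 1.7 kcal/mol away, inside the coarser rule's margin of 2.0 kcal/mol. Worked with the class's median, 3.8 kcal/mol less 16.5 kcal/mol comes to -12.7 kcal/mol, 0.3 kcal/mol from the computed -13.0 kcal/mol, inside the class's margin of 0.7 kcal/mol; the nearer estimate is the class's.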